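`CC/[CH:1]=[N+:3](/C)[O-:5].FC(F)(F)[C:4]#[N:9]`

The ring to watch has five atoms, C1, N3 and O5 from one molecule and C4 and N9 from the other: `CC/[CH:1]=[N+:3](/C)[O-:5].FC(F)(F)[C:4]#[N:9]>>CC[C@@H:1]1[N:3](C)[O:5][C:4](C(F)(F)F)=[N:9]1`. Two new bonds close it, C1-N9 and O5-C4. C1-N3 drops to a single bond, and N9-C4, a triple bond on the left, is a double bond on the right. The step drawn here, read from left to right, is a 1,3-dipolar cycloaddition of a nitrone to a cyano group.

For a chemist planning this step, the question looks simple: how high is the barrier? One saddle point sits on the path, yet several numbers can be quoted for it. Which kind of energy is meant? And where does the count start?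

Take the plainest number as the base. Unless something else is named, an energy here is an electronic energy at ωB97M-V/def2-TZVP on geometries from B3LYP-D3(BJ)/def2-SVP in the gas phase and a barrier is counted from the separated molecules. That convention gives the step a barrier that comes to 4.6 kcal/mol above the separated molecules, in electronic energy at ωB97M-V/def2-TZVP//B3LYP-D3(BJ)/def2-SVP in the gas phase.

Now go through the kinds of energy one at a time. Zero-point energy comes in next, and the step shows a barrier that comes to 5.9 kcal/mol above the separated molecules, in electronic energy with zero-point energy at ωB97M-V/def2-TZVP//B3LYP-D3(BJ)/def2-SVP in the gas phase. With enthalpy, the calculation has a barrier that comes to 5.4 kcal/mol above the separated molecules, in enthalpy at ωB97M-V/def2-TZVP//B3LYP-D3(BJ)/def2-SVP in the gas phase. Free energy then gives a barrier that comes to 17.9 kcal/mol above the separated molecules, in free energy (harmonic, 1 atm) at ωB97M-V/def2-TZVP//B3LYP-D3(BJ)/def2-SVP in the gas phase. The low modes can be handled another way, and the step then carries a barrier that comes to 18.8 kcal/mol above the separated molecules, in free energy (low modes after Grimme, 1 atm) at ωB97M-V/def2-TZVP//B3LYP-D3(BJ)/def2-SVP in the gas phase.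

One more choice remains. The standard state of a free energy for dissolved molecules is a fixed concentration of each species in place of a fixed pressure. Moving to that convention, the harmonic treatment gives a barrier that comes to 16.0 kcal/mol above the separated molecules, in free energy (harmonic, 1 M) at ωB97M-V/def2-TZVP//B3LYP-D3(BJ)/def2-SVP in the gas phase. With the low-mode treatment kept, the step shows a barrier that comes to 16.9 kcal/mol above the separated molecules, in free energy (low modes after Grimme, 1 M) at ωB97M-V/def2-TZVP//B3LYP-D3(BJ)/def2-SVP in the gas phase.

Until now every count has started from the separated molecules. The two partners also form a complex, the minimum at the reactant end of the path. From that complex the step has a barrier that comes to 12.3 kcal/mol above the complex of the two partners, in electronic energy at ωB97M-V/def2-TZVP//B3LYP-D3(BJ)/def2-SVP in the gas phase. In free energy the same complex gives a barrier that comes to 14.7 kcal/mol above the complex of the two partners, in free energy (harmonic, 1 atm) at ωB97M-V/def2-TZVP//B3LYP-D3(BJ)/def2-SVP in the gas phase.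

Now the gap itself. How far apart do the two starting points lie? Counted from the complex of the two partners the barrier in electronic energy at B3LYP-D3(BJ)/def2-SVP in the gas phase is 9.8 kcal/mol higher than counted from the separated molecules. The depth of the complex is no sharp number here: in a double-zeta basis close partners borrow each other's basis functions, and that lowers both the complex and the transition state by a few kcal/mol against the separated molecules.

What remains is where the step leads, the closed ring `CC[C@H]1N=C(C(F)(F)F)ON1C`. The step has a reaction energy of -23.0 kcal/mol between the minima at the two ends of the path, in electronic energy at B3LYP-D3(BJ)/def2-SVP in the gas phase. The path shows a reaction energy of -26.8 kcal/mol between the minima at the two ends of the path, in electronic energy at ωB97M-V/def2-TZVP//B3LYP-D3(BJ)/def2-SVP in the gas phase.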